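`C/[C:3](N)=[C:7](N)/[N:1]=[C:4](\C)N`

C3 carries a methyl group and an amino group, and C4 carries the same pair. C7 bears one amino group, and N1 stands between C7 and C4 with no substituent of its own. In the open chain C3 is doubly bonded to C7, and N1 is doubly bonded to C4. The step as drawn is `C/[C:3](N)=[C:7](N)/[N:1]=[C:4](\C)N>>C[C:3]1(N)[C:7](N)=[N:1][C:4]1(C)N`. The drawn product holds a four-membered ring. C3 and C4 each keep their methyl and amino groups there, and C7 keeps its amino group. C4-C3 forms, C7-C3 drops to a single bond, C7-N1 rises to a double bond and C4-N1 drops to a single bond.

From these structures the forecaster pictured a thermal four-electron electrocyclic closure of the chain. It reasoned that no intermediate would lie on the way. The path should then run in one stage. The forecaster reasoned that closing the ring would give up the conjugation of the open chain and would cost energy. It concluded that such an uphill step would have a late transition state, with C4-C3 already largely formed. The forecaster thought that the amino groups would trim the barrier somewhat, and it reasoned that the intrinsic difficulty of four-electron closures would weigh against them.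

The path can now be followed from its reactant end. For every energy below, unless something else is named, an energy here is an electronic energy at B3LYP-D3(BJ)/def2-SVP in the gas phase, and a barrier is counted from the minimum at the reactant end of the path. For the bonds, by bond order is meant the Wiberg bond order in the IAO basis. Where does the transition state lie? The transition state lies at 49% of the stretch of the path in which the bonds change. At that saddle point C4-C3 is the bond to read: at 49% of the stretch of the path in which the bonds change the electronic energy at B3LYP-D3(BJ)/def2-SVP in the gas phase is 34.4 kcal/mol above the minimum at the reactant end of the path, with C4-C3 at 2.20 Å (bond order 0.39). How high is the saddle point? The climb comes out as a 34.4 kcal/mol barrier in electronic energy above the minimum at the reactant end of the path at B3LYP-D3(BJ)/def2-SVP in the gas phase. Beside it stands a 34.3 kcal/mol barrier in electronic energy above the minimum at the reactant end of the path at ωB97M-V/def2-TZVP//B3LYP-D3(BJ)/def2-SVP in the gas phase. On the height, the blind forecast of 38.0 kcal/mol for the barrier in electronic energy above the minimum at the reactant end of the path at B3LYP-D3(BJ)/def2-SVP in the gas phase lies 3.6 kcal/mol over the calculated value. As for position, the blind forecast that the transition state would be late does not hold: judged by how far the bond changes have come, the transition state is central. The forecast that the path would run in one stage holds: along the path the bonds change in one stage. Bond C4-C3 is the one to read again: at 75% of the stretch of the path in which the bonds change the electronic energy at B3LYP-D3(BJ)/def2-SVP in the gas phase is 28.4 kcal/mol above the minimum at the reactant end of the path, with C4-C3 at 1.90 Å (bond order 0.69). At 75% of that stretch the path is not yet at its end: the energy there lies 21.2 kcal/mol above the minimum at the product end of the path. The calculation gives a reaction energy of 7.2 kcal/mol in electronic energy between the minima at the two ends of the path at B3LYP-D3(BJ)/def2-SVP in the gas phase.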